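`COC(OC)[C:4]1=[CH:9][CH:6]=[CH:1][C@@:7]1(C)[CH:2]=O`

C7 is a saturated ring carbon that bears a methyl group and a formyl group, whose carbon is C2. Its ring neighbours are C1 and C4, both alkene carbons, and C4 carries the dimethoxymethyl group. The step as drawn is `COC(OC)[C:4]1=[CH:9][CH:6]=[CH:1][C@@:7]1(C)[CH:2]=O>>COC(OC)[C@:4]1([CH:2]=O)[CH:9]=[CH:6][CH:1]=[C:7]1C`. The step drawn here, read from left to right, is a [1,5]-sigmatropic shift of an acyl group around a cyclopentadiene ring. C2-C7 breaks and C2-C4 forms in the same step. C7-C1 and C9-C6 each rise to a double bond, and C4-C9 and C6-C1 each drop to a single bond.

From the structures one would expect the carbonyl carbon to engage the diene through its empty pi-type orbital. The forecaster reasoned that the carbonyl oxygen would help to spread the developing charge. The barrier should therefore lie below that of a methyl shift and somewhat below that of a hydrogen shift on the same ring. The methyl group on C7 was thought to push the formyl group off, and the dimethoxymethyl group on C4 was thought to hinder its arrival only weakly. The forecaster expected the gain from a methyl group on a double bond to be offset by two groups sharing one quaternary centre and by the lost contact between the dimethoxymethyl group and the alkene. The step should be slightly uphill and close to thermoneutral.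

Unless something else is named, an energy here is an electronic energy at ωB97M-V/def2-TZVP on geometries from B3LYP-D3(BJ)/def2-SVP in the gas phase and a barrier is counted from the reactant at its lowest located minimum. The calculation arrives at a 27.6 kcal/mol barrier above the reactant at its lowest located minimum, in electronic energy at ωB97M-V/def2-TZVP//B3LYP-D3(BJ)/def2-SVP in the gas phase. On the height of this barrier, the blind forecast of 22.0 kcal/mol for the barrier in electronic energy above the reactant at its lowest located minimum at ωB97M-V/def2-TZVP//B3LYP-D3(BJ)/def2-SVP in the gas phase was 5.6 kcal/mol too low. A second starting point is the minimum at the reactant end of the path, and from it the climb comes to a 23.9 kcal/mol barrier above the minimum at the reactant end of the path, in electronic energy at ωB97M-V/def2-TZVP//B3LYP-D3(BJ)/def2-SVP in the gas phase.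

The same geometries can be carried to other levels: the barrier in electronic energy above the reactant at its lowest located minimum in the gas phase, always with the saddle point and the minima on both sides as optimised at B3LYP-D3(BJ)/def2-SVP, comes to 25.1 kcal/mol at B3LYP-D3(BJ)/def2-SVP, 23.8 kcal/mol at PBE0-D3(BJ)/def2-SVP, 24.4 kcal/mol at PBE0-D3(BJ)/def2-TZVP, 26.4 kcal/mol at ωB97X-D/def2-SVP and 27.6 kcal/mol at ωB97M-V/def2-TZVP. Set against the level of the geometries, going from B3LYP-D3(BJ)/def2-SVP to PBE0-D3(BJ)/def2-SVP//B3LYP-D3(BJ)/def2-SVP, in electronic energy in the gas phase, lowers the barrier, counted from the reactant at its lowest located minimum, by 1.3 kcal/mol. Likewise, going from B3LYP-D3(BJ)/def2-SVP to PBE0-D3(BJ)/def2-TZVP//B3LYP-D3(BJ)/def2-SVP, in electronic energy in the gas phase, moves the barrier, counted from the reactant at its lowest located minimum, by 0.7 kcal/mol: the two values count as about the same. The third comparison is of the same kind: going from B3LYP-D3(BJ)/def2-SVP to ωB97X-D/def2-SVP//B3LYP-D3(BJ)/def2-SVP, in electronic energy in the gas phase, raises the barrier, counted from the reactant at its lowest located minimum, by 1.3 kcal/mol.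

Among the continuum media, the barrier, counted from the reactant at its lowest located minimum, moves by 0.7 kcal/mol on the way from the gas phase into a conductor-like polarizable continuum model of acetonitrile, at B3LYP-D3(BJ)/def2-SVP, in electronic energy: the two values count as about the same. Next, the barrier, counted from the reactant at its lowest located minimum, moves by 0.7 kcal/mol on the way from the gas phase into the SMD (solvation model based on density) continuum model of acetonitrile, at B3LYP-D3(BJ)/def2-SVP, in electronic energy: the two values count as about the same. Then the barrier, counted from the reactant at its lowest located minimum, moves by 0.3 kcal/mol on the way from the gas phase into a conductor-like polarizable continuum model of toluene, at B3LYP-D3(BJ)/def2-SVP, in electronic energy: the two values count as about the same. Lastly, the barrier, counted from the reactant at its lowest located minimum, moves by 0.5 kcal/mol on the way from the gas phase into the SMD (solvation model based on density) continuum model of toluene, at B3LYP-D3(BJ)/def2-SVP, in electronic energy: the two values count as about the same.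

The step ends in a reaction energy that comes to 0.7 kcal/mol between the minima at the two ends of the path, in electronic energy at ωB97M-V/def2-TZVP//B3LYP-D3(BJ)/def2-SVP in the gas phase. The same path shows a reaction energy that comes to 0.3 kcal/mol between the minima at the two ends of the path, in electronic energy at B3LYP-D3(BJ)/def2-SVP in the gas phase. The balance stands at a reaction energy that comes to -0.3 kcal/mol between the reactant and the product, each at its lowest located minimum, in electronic energy at ωB97M-V/def2-TZVP//B3LYP-D3(BJ)/def2-SVP in the gas phase. The blind forecast of 2.0 kcal/mol for the reaction energy in electronic energy between the reactant and the product, each at its lowest located minimum at ωB97M-V/def2-TZVP//B3LYP-D3(BJ)/def2-SVP in the gas phase was 2.3 kcal/mol too high.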